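A discussion of this case should begin with what the forecaster had in hand. It had the drawn structures, the list of bonds that change, the level, the medium and the question asked. It had no number of the calculation. The reaction as drawn is `COC(=O)[C:5]1=[C:8](CC#N)[CH2:9][S:4](=O)(=O)[CH2:1]1>>COC(=O)[C:5]([C:8](CC#N)=[CH2:9])=[CH2:1].O=[S:4]=O`.

As drawn, from left to right, this step is a cheletropic loss of sulfur dioxide from a 3-sulfolene to a diene.

The ring of the reactant holds five atoms: S4, C1, C5, C8 and C9. The sulfur atom carries two oxygens and is bound to the two methylene ends, C1 and C9. The ester group stands on C5 and the cyanomethyl group on C8, and these two carbons share the ring double bond. Two bonds break, C9-S4 and C1-S4. C9-C8 rises to a double bond, C5-C1 rises to a double bond, and C8-C5 drops to a single bond. The four carbons C1, C5, C8 and C9 thus make up the diene of the product, and its two inner carbons bear the two groups. The sulfur atom leaves with both of its oxygens.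

From these structures the forecaster reasoned that neither group would conjugate strongly with the bonds that break. It reasoned that the two groups would still lend the product diene some stabilisation. It thought that their neighbouring places on the ring would also make the opening easier. The forecaster concluded that the barrier should lie somewhat below that of an unsubstituted ring. The forecaster expected both carbon-sulfur bonds to be stretched past their normal length at the transition state. It expected near synchrony with a slight asymmetry. The bond to C1 next to the ester-bearing carbon was expected to be a touch shorter than the bond to C9. The forecaster pictured partial bonds and a partly formed diene in a structure midway between reactant and product.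

In the calculation, the path has a single stage. Its saddle point has a single imaginary frequency of 311i cm-1. Within that motion, C9-S4 makes up 46% of the stretching of the two breaking bonds in the imaginary mode, and C1-S4 makes up 54% of the stretching of the two breaking bonds in the imaginary mode.

Next come the lengths of the two bonds that break. The reactant has C9-S4 measuring 1.83 Å at the reactant end of the path and C1-S4 measuring 1.83 Å. On reaching the saddle point, the optimised structure has C9-S4 measuring 2.40 Å at the transition state. The forecast of 2.38 Å for C9-S4 came out 0.02 Å too short, which counts as a hit. The bond on the ester side comes out with C1-S4 measuring 2.26 Å. The forecast of 2.33 Å for C1-S4 came out 0.07 Å too long, which counts as a hit.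

How far have these bonds come in electronic terms? By bond order is meant the Wiberg bond order in the IAO basis, by charge the IAO charge, at B3LYP-D3(BJ)/def2-SVP. On that scale the structure has a bond order of 0.29 for C9-S4 at the transition state and a bond order of 0.37 for C1-S4.

What of the carbon frame, where the diene takes shape? Its three bonds stand at a bond order of 1.43 for C9-C8, a bond order of 1.35 for C5-C1 and a bond order of 1.36 for C8-C5.

Measured against their starting values, C9-S4 has made 63% of its change in bond order, while C1-S4 has made 51% of its change in bond order. The two breaking bonds have made 57% of their change in bond order on average, and the calculation assigns a synchronicity of 0.90 at the transition state. As for the position on the path, the blind forecast that the transition state would be central holds: the saddle point is central.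

The atoms at the breaking bonds can be followed by their charges. The sulfur atom has 1.93 e on S4 at the reactant end of the path and 1.53 e on S4 at the transition state. One methylene end has -0.45 e on C9 at the reactant end of the path and -0.32 e on C9 at the transition state. The other has -0.44 e on C1 at the reactant end of the path and -0.31 e on C1 at the transition state.

What remains is the energy of the step. The level is ωB97M-V/def2-TZVP//B3LYP-D3(BJ)/def2-SVP in the gas phase and the energies are given in electronic energy, unless something else is named; a barrier is counted from the reactant at its lowest located minimum. Between the two sides of the equation stands a reaction energy of 18.6 kcal/mol in electronic energy between the separate, relaxed molecules of the two sides at ωB97M-V/def2-TZVP//B3LYP-D3(BJ)/def2-SVP in the gas phase. For the saddle point itself the calculation gives a barrier of 34.8 kcal/mol in electronic energy above the reactant at its lowest located minimum at ωB97M-V/def2-TZVP//B3LYP-D3(BJ)/def2-SVP in the gas phase. The blind forecast of 34.0 kcal/mol for the barrier in electronic energy above the reactant at its lowest located minimum at ωB97M-V/def2-TZVP//B3LYP-D3(BJ)/def2-SVP in the gas phase came out 0.8 kcal/mol too low, which counts as a hit.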